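Look at what sits on the reacting atoms in `c1ccc([N-:5][N+:1]#[CH:9])cc1.CCC[CH:4]=[CH2:8]>>CCC[C@@H:4]1[CH:9]=[N:1][N:5](c2ccccc2)[CH2:8]1`. You see a phenyl ring on N5, a lone hydrogen on C9, a propyl chain on C4 and two hydrogens on C8. N1 stands between N5 and C9, and it carries the formal plus charge, with the minus on N5. The step drawn here, read from left to right, is a 1,3-dipolar cycloaddition of a nitrile imine to an alkene.

What must change? C9-C4 forms and N5-C8 forms, so a ring of five atoms closes. C4-C8 drops to a single bond, and C9-N1, drawn triple on the left, stands double on the right. The propyl chain ends up on the ring carbon next to C9, and the phenyl ring stays on N5.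

How high should the climb be? The forecaster reasoned that an unactivated alkyl alkene would offer only modest orbital pairing with the dipole. It thought the propyl chain beside the forming C9-C4 bond would cost a little more. The forecaster expected no special activation from either partner.

And how much energy should come out? The forecaster pictured the nitrile imine as a high-energy dipole. It reasoned that two pi bonds traded for two sigma bonds would make the step exothermic.

Now for the energies: here the level is ωB97M-V/def2-TZVP//B3LYP-D3(BJ)/def2-SVP in the gas phase, energies are told in electronic energy and a barrier is measured from the separated molecules, save where something else is named. How high is the saddle point? The calculation gives a 7.7 kcal/mol barrier in electronic energy above the separated molecules at ωB97M-V/def2-TZVP//B3LYP-D3(BJ)/def2-SVP in the gas phase. The blind forecast of 13.0 kcal/mol for the barrier in electronic energy above the separated molecules at ωB97M-V/def2-TZVP//B3LYP-D3(BJ)/def2-SVP in the gas phase came out 5.3 kcal/mol too high.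

Change the level and what happens? Level after level on the same structures (the saddle point and the minima on both sides, from B3LYP-D3(BJ)/def2-SVP), the barrier in electronic energy above the separated molecules in the gas phase reads 4.3 kcal/mol at B3LYP-D3(BJ)/def2-SVP, 5.3 kcal/mol at PBE0-D3(BJ)/def2-TZVP, 7.1 kcal/mol at ωB97X-D/def2-SVP, 9.0 kcal/mol at ωB97X-D/def2-TZVP and 7.7 kcal/mol at ωB97M-V/def2-TZVP. Take the shifts in turn, each against the level of the geometries. From B3LYP-D3(BJ)/def2-SVP to PBE0-D3(BJ)/def2-TZVP//B3LYP-D3(BJ)/def2-SVP the barrier, counted from the separated molecules, moves by 1.0 kcal/mol: the two values count as about the same; both barriers are in electronic energy in the gas phase. Next, from B3LYP-D3(BJ)/def2-SVP to ωB97X-D/def2-SVP//B3LYP-D3(BJ)/def2-SVP the barrier, counted from the separated molecules, rises by 2.8 kcal/mol; both barriers are in electronic energy in the gas phase. Then, from B3LYP-D3(BJ)/def2-SVP to ωB97X-D/def2-TZVP//B3LYP-D3(BJ)/def2-SVP the barrier, counted from the separated molecules, rises by 4.7 kcal/mol; both barriers are in electronic energy in the gas phase.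

Where does the step lead? The step ends with a -64.6 kcal/mol reaction energy in electronic energy between the minima at the two ends of the path at ωB97M-V/def2-TZVP//B3LYP-D3(BJ)/def2-SVP in the gas phase. The path also carries a -59.5 kcal/mol reaction energy in electronic energy between the minima at the two ends of the path at B3LYP-D3(BJ)/def2-SVP in the gas phase. The separate molecules show a -68.6 kcal/mol reaction energy in electronic energy between the separate, relaxed molecules of the two sides at ωB97M-V/def2-TZVP//B3LYP-D3(BJ)/def2-SVP in the gas phase. The blind forecast of -46.0 kcal/mol for the reaction energy in electronic energy between the separate, relaxed molecules of the two sides at ωB97M-V/def2-TZVP//B3LYP-D3(BJ)/def2-SVP in the gas phase came out 22.6 kcal/mol too high.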